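`C1COC([C:8](=[O:3])[SiH3:6])O1`

Reading the left side as drawn: C8 carries O3 by a double bond, a silyl group through Si6, and one ring carbon of a dioxolane. The step in full: `C1COC([C:8](=[O:3])[SiH3:6])O1>>C1COC([C:8][O:3][SiH3:6])O1`. As drawn, from left to right, this step is a 1,2-shift of silicon from carbon to oxygen in an acylsilane. The reactant is the acylsilane; its ring has five members, two oxygens and three carbons. The ring carbon attached to C8 also bears both ring oxygens and one hydrogen. Si6 bears three hydrogens. The product is a neutral carbene: C8 has two bonds, to O3 and to the ring carbon, with no hydrogen and no formal charge. O3 stands between C8 and Si6 with two single bonds, a silyl ether oxygen on the carbene carbon. On the product side, Si6-O3 forms as the new bond and Si6-C8 is lost. C8-O3 drops to a single bond.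

Reaction energies are differences between the reactant and the product, each at its lowest located minimum; one set of geometries, optimised at B3LYP-D3(BJ)/def2-SVP, serves both levels; the comparison is of electronic energies in the gas phase. From B3LYP-D3(BJ)/def2-SVP to ωB97M-V/def2-TZVP this step's reaction energy goes from 36.3 kcal/mol to 29.3 kcal/mol, a shift of -7.0 kcal/mol. Among the 105 steps counted for this class, the median shift is -6.6 kcal/mol, with eight of ten between -6.9 kcal/mol and -6.3 kcal/mol; among those counted, this step lies under that span. As to a further step of the class, take 6.6 kcal/mol off its reaction energy at B3LYP-D3(BJ)/def2-SVP to estimate the one at ωB97M-V/def2-TZVP, give or take 0.3 kcal/mol, that span's farthest reach from its median; the margin tells how well the one level can stand in for the other in this class, not how accurate either is. Worked on this step, 36.3 kcal/mol less 6.6 kcal/mol makes 29.7 kcal/mol; the calculation at ωB97M-V/def2-TZVP has 29.3 kcal/mol, a gap of 0.4 kcal/mol, outside the margin.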